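Come to the board with me and read this step: `N[C:7](=[CH2:2])[NH2:1].C/[CH:5]=[CH:3]\C>>[H]/[N:1]=[C:7](\N)[CH2:2][CH:3](C)[CH2:5]C`. The forecaster pictured an ene-type transfer running around a cyclic array of six atoms. Partner A is `[CH2:2]=[C:7](N)[NH2:1]`, which bears N1, C2, C7 and H1, and partner B is `C/[CH:5]=[CH:3]\C`, which bears C3 and C5.

Which bonds have to change? H1 leaves N1 and lands on C5: the N1-H1 bond breaks and the C5-H1 bond forms. C2 joins C3, and C3-C2 forms as well. C7-N1 rises to a double bond, while C7-C2 and C3-C5 each drop to a single bond. Follow the atoms round with your finger: N1, H1, C5, C3, C2, C7, and back to N1. C7 carries two nitrogens, and C3 and C5 each carry a methyl group.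

What can you reason from the drawing alone? The forecaster reasoned that the two amino groups would make C2 very electron-rich and nucleophilic. It expected C2 to push toward C3 as H1 travelled to C5. The forecaster judged partner B a poor acceptor for lack of an electron-withdrawing group. It reasoned that this mismatch would make the step a hard climb.

And the saddle point? The forecaster expected C3-C2 to be long and only partly made. It expected N1-H1 to be stretched and still unbroken. The forecaster concluded that the transition state would be central.

Now we turn to the calculation, and you need its terms in front of you: the level is ωB97M-V/def2-TZVP//B3LYP-D3(BJ)/def2-SVP in the gas phase and the energies are given in electronic energy, unless something else is named; a barrier is counted from the separated molecules. Start with the frontier orbitals of the two molecules. Partner A has the HOMO of partner A at -5.2 eV at B3LYP-D3(BJ)/def2-SVP and the LUMO of partner A at 1.4 eV at B3LYP-D3(BJ)/def2-SVP. Partner B, for its part, has the HOMO of partner B at -6.6 eV at B3LYP-D3(BJ)/def2-SVP and the LUMO of partner B at 0.7 eV at B3LYP-D3(BJ)/def2-SVP. Which pairing of the two is the narrower one? The gap from the HOMO of partner B to the LUMO of partner A at B3LYP-D3(BJ)/def2-SVP, 7.9 eV, is larger than the gap from the HOMO of partner A to the LUMO of partner B at B3LYP-D3(BJ)/def2-SVP, 5.9 eV.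

How many stages does the path have? The path has a single stage. How high is the climb? The barrier in electronic energy above the separated molecules in the gas phase, always with the saddle point and the minima on both sides as optimised at B3LYP-D3(BJ)/def2-SVP, comes to 21.8 kcal/mol at B3LYP-D3(BJ)/def2-SVP, 30.0 kcal/mol at M06-2X/def2-TZVP and 30.6 kcal/mol at ωB97M-V/def2-TZVP. The blind forecast of 37.0 kcal/mol for the barrier in electronic energy above the separated molecules at ωB97M-V/def2-TZVP//B3LYP-D3(BJ)/def2-SVP in the gas phase was 6.4 kcal/mol too high.

Next, the geometry. Take the new bond between C3 and C2, where the computed structures have a C3-C2 distance of 1.55 Å at the product end of the path and a C3-C2 distance of 2.11 Å at the transition state. The forecast of 2.20 Å for C3-C2 was 0.09 Å too long, which counts as a hit. Now turn to the bond that breaks, which the path takes through an N1-H1 distance of 1.01 Å at the reactant end of the path and an N1-H1 distance of 1.20 Å at the transition state. The forecast of 1.25 Å for N1-H1 was 0.05 Å too long, which counts as a hit. The hydrogen's new partner is C5, and there the calculation places a C5-H1 distance of 1.51 Å and a C5-H1 distance of 1.10 Å at the product end of the path.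

For the electrons you need one more convention: the bond orders are of Wiberg's kind, in the IAO basis and the charges are IAO charges, at B3LYP-D3(BJ)/def2-SVP. Where does the charge go? Partner A has given up 0.14 e of charge at the transition state, and partner B has taken up 0.14 e of charge at the transition state. Look at single atoms too. On C5 you find -0.14 e on C5 at the reactant end of the path and -0.30 e on C5 at the transition state. On C3 the figures are -0.14 e on C3 at the reactant end of the path and -0.06 e on C3 at the transition state. C2 shows -0.47 e on C2 at the reactant end of the path and -0.37 e on C2 at the transition state.

How far have the bonds come? Read the three that form or break: the optimised structure has a C3-C2 bond order of 0.47, an N1-H1 bond order of 0.57 and a C5-H1 bond order of 0.33. The three bonds between heavy atoms that shift their order carry a C7-N1 bond order of 1.35, a C7-C2 bond order of 1.34 and a C3-C5 bond order of 1.37. Put those figures on a common scale, bond by bond. C3-C2 stands at 48% of its change in bond order. Likewise, N1-H1 stands at 38% of its change in bond order. For the third of them, C5-H1 stands at 34% of its change in bond order. The three forming and breaking bonds have made 40% of their change in bond order on average, and the structure has a synchronicity of 0.90 at the transition state. The blind forecast that the transition state would be central holds: the saddle point is central.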